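`Fc1ccc([C:4]2=[C:5](F)[C:6](=[O:9])[C:1](=[O:3])[O:2]2)cc1>>[O+:3]#[C-:1].Fc1ccc([C:4](=[O:2])[C:5](F)=[C:6]=[O:9])cc1`

`Fc1ccccc1[C:4]1=[C:5](F)[C:6](=[O:9])[C:1](=[O:3])[O:2]1>>[O+:3]#[C-:1].Fc1ccccc1[C:4](=[O:2])[C:5](F)=[C:6]=[O:9]`

Taken from left to right as drawn, each of the two reactions is a loss of carbon monoxide from a furan-2,3-dione to an alpha-oxoketene.

The 4-fluorophenyl member and the 2-fluorophenyl member differ in one place: the position of the fluorine on the phenyl ring that C4 carries. In the 4-fluorophenyl member, that fluorine stands on the ring carbon opposite the carbon bonded to C4. In the 2-fluorophenyl member, it stands on the ring carbon adjacent to that carbon. The left-hand side of each reaction is one molecule, a five-membered ring of O2, C1, C6, C5 and C4, with O3 on C1, O9 on C6 and a double bond between C5 and C4. The right-hand side is two molecules: carbon monoxide, made up of C1 and O3, and an open chain in which C4 bears O2, C5 is bonded to C4, and C6 is bonded to C5 and bears O9. In both reactions, O2-C1 and C1-C6 are gone on the right-hand side. O2-C4 rises to a double bond, C5-C4 drops to a single bond, and C6-C5 rises to a double bond. C1-O3, double on the left-hand side, is the triple bond of carbon monoxide on the right-hand side. The fluorophenyl group is bonded to C4 on both sides of each reaction, so it sits on an atom whose bonds change. The varied fluorine itself lies three bonds from C4 in the 2-fluorophenyl member and five bonds from C4 in the 4-fluorophenyl member.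

The same structures, those optimised in the gas phase, are used in both media; only the medium changes; the reaction energies stay electronic and at B3LYP-D3(BJ)/def2-SVP; both reaction energies are defined alike: the difference between the separate, relaxed molecules of the two sides, with the left-hand side subtracted; a difference of 1.0 kcal/mol or less is too close to call; above that, the lower reaction energy is the more negative or less positive one.

The reaction energies in the gas phase are 31.2 kcal/mol (the 4-fluorophenyl member) and 30.5 kcal/mol (the 2-fluorophenyl member), 0.7 kcal/mol from each other: no lower member is named.

Taken in a conductor-like polarizable continuum model of acetonitrile, the reaction energy is 33.6 kcal/mol in the 4-fluorophenyl member's case and 32.5 kcal/mol in the 2-fluorophenyl member's; the difference comes to 1.1 kcal/mol, and the lower value belongs to the 2-fluorophenyl member.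

On paper, the 2-fluorophenyl member's reaction forwards and the 4-fluorophenyl member's backwards add up to an exchange, whose energy is the 2-fluorophenyl member's reaction energy less the 4-fluorophenyl member's.

Putting the conductor-like model of acetonitrile in place of the gas phase shifts the 4-fluorophenyl member's reaction energy by +2.4 kcal/mol and the 2-fluorophenyl member's by +2.0 kcal/mol; the difference between the two changes by 0.4 kcal/mol, from -0.7 kcal/mol to -1.1 kcal/mol.

For this class the count runs over 387 pairs, which draw on 281 reactions: signs aside, the median is 1.8 kcal/mol for a reaction energy's shift and 0.4 kcal/mol for a difference's change, and 1.0 kcal/mol bounds the change in eight pairs out of ten; of 227 pairs with a lower member in the gas phase, that member is still the lower in the conductor-like model of acetonitrile in 215, the other one in 1, and the call is too close in 11; the pairs counted for the class include this pair.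

For one more pair from the class, the difference in the conductor-like model of acetonitrile can be put equal to the one in the gas phase, a rule that is off by 1.0 kcal/mol or less eight times out of ten; the lower member stays the lower in 215 of 227 pairs that can be ranked; a difference changes by 0.4 kcal/mol in the median, a reaction energy on its own shifts by 1.8 kcal/mol: at least twice as much; what is measured is the change of medium, not the error of the continuum model.

This pair's own difference changes by 0.4 kcal/mol between the two settings, within the rule's 1.0 kcal/mol; and a ranking is possible in the conductor-like model of acetonitrile (the 2-fluorophenyl member lower) but not in the gas phase.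

How often such an estimate holds was counted on some computed cases of the class; for further cases it may hold less often.

B3LYP-D3(BJ)/def2-SVP puts the gas-phase reaction energies too high: on the same geometries ωB97M-V/def2-TZVP gives +23.2 kcal/mol for the 4-fluorophenyl member and +22.1 kcal/mol for the 2-fluorophenyl member.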